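Notes on one step, to reread later: `Brc1ccc([C:6]#[N+:4][CH2-:3])cc1.Fc1cc(F)cc([C:5]#[N:7])c1>>Fc1cc(F)cc([C:5]2=[N:7][CH2:3][N:4]=[C:6]2c2ccc(Br)cc2)c1`.

Two bonds have to form: C6-C5 and C3-N7. Nothing has to break outright. C5-N7 stays in place, a triple bond in the cyano group and a double bond in the product, and N4-C6 likewise goes from triple to double. On the left of the arrow, C3 is the methylene end with the formal negative charge, N4 carries the formal positive charge, and C6 holds the bromophenyl group. In the other molecule, C5 holds the difluorophenyl ring and N7 is the end of the cyano group. The product has a five-membered ring of C5, N7, C3, N4 and C6, with C3 between the two nitrogens.

The step drawn here, read from left to right, is a 1,3-dipolar cycloaddition of a nitrile ylide to a cyano group.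

The saddle point and the minima on both sides were optimised at B3LYP-D3(BJ)/def2-SVP. Every other level in these notes is a single point on those geometries. Open questions for this one saddle point: how high does it stand above the separated molecules at the level of the geometry? What do the single points give for it, and for the reaction energy? How far does each one shift the barrier?

Here the level is B3LYP-D3(BJ)/def2-SVP in the gas phase, energies are told in electronic energy and a barrier is measured from the separated molecules, save where something else is named. Start with the level of the geometry, where the calculation finds a barrier that comes to 2.8 kcal/mol above the separated molecules, in electronic energy at B3LYP-D3(BJ)/def2-SVP in the gas phase. The next single point comes out with a barrier that comes to 11.6 kcal/mol above the separated molecules, in electronic energy at B3LYP/def2-SVP//B3LYP-D3(BJ)/def2-SVP in the gas phase. Now to the other functional name on my list, with two starting points to keep apart. That single point has a barrier that comes to 1.6 kcal/mol above the separated molecules, in electronic energy at PBE0-D3(BJ)/def2-SVP//B3LYP-D3(BJ)/def2-SVP in the gas phase, and also a barrier that comes to 11.7 kcal/mol above the complex of the two partners, in electronic energy at PBE0-D3(BJ)/def2-SVP//B3LYP-D3(BJ)/def2-SVP in the gas phase. Keep basis-set superposition in mind: with a double-zeta basis, partners that sit close use each other's basis functions, so the complex and the saddle point both come out a few kcal/mol too low relative to the separated molecules. Note to self: quote the starting point with every barrier of this step.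

Now the reaction energies, from the separate reactants to the ring product `Fc1cc(F)cc(C2=NCN=C2c2ccc(Br)cc2)c1`. For the step as a whole, the calculation arrives at a -61.9 kcal/mol reaction energy between the separate, relaxed molecules of the two sides, in electronic energy at B3LYP-D3(BJ)/def2-SVP in the gas phase. The first of the single points has a -53.3 kcal/mol reaction energy between the separate, relaxed molecules of the two sides, in electronic energy at B3LYP/def2-SVP//B3LYP-D3(BJ)/def2-SVP in the gas phase. The second has a -72.4 kcal/mol reaction energy between the separate, relaxed molecules of the two sides, in electronic energy at PBE0-D3(BJ)/def2-SVP//B3LYP-D3(BJ)/def2-SVP in the gas phase.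

Back to the barrier, for the last open question. Which way and how far does each single point shift it from the geometry's own level? Same order again. In electronic energy in the gas phase, the change from B3LYP-D3(BJ)/def2-SVP to B3LYP/def2-SVP//B3LYP-D3(BJ)/def2-SVP raises the barrier, counted from the separated molecules, by 8.8 kcal/mol. For the second single point, in electronic energy in the gas phase, the change from B3LYP-D3(BJ)/def2-SVP to PBE0-D3(BJ)/def2-SVP//B3LYP-D3(BJ)/def2-SVP lowers the barrier, counted from the separated molecules, by 1.2 kcal/mol.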